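What sits on the reacting atoms in `C[CH:6]=[N+:4]=[N-:9].CC(=O)c1ccc(C[C:7]#[CH:1])cc1>>CC(=O)c1ccc(C[C:7]2=[CH:1][N:9]=[N:4][C@H:6]2C)cc1`? C6 bears a methyl group and a hydrogen, and it is doubly bonded to N4, which is bonded to the terminal N9. C7 bears a methylene group, and that methylene links it to a benzene ring with an acetyl group at the para position. C1 bears a hydrogen. As drawn, from left to right, this step is a 1,3-dipolar cycloaddition of a diazo compound to an alkyne. C6-C7 and N9-C1 form, C6-N4 drops to a single bond, C1-C7 drops to a double bond, and the product carries a five-membered ring.

What can be said before any energy is known? From the structures one would expect the methyl group on C6 to make the dipole a somewhat better nucleophile. The forecaster reasoned that the saturated methylene carbon would insulate the triple bond from the acetyl-bearing ring. It concluded that the alkyne should behave like a simple alkyl-substituted one. A neutral dipole meeting such an unactivated partner should face a typical barrier. The forecaster reasoned that two pi bonds would be exchanged for two sigma bonds. It concluded that this exchange should make the step strongly exothermic.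

Those are expectations, and testing them takes a stated convention. What follows is electronic energy at ωB97M-V/def2-TZVP on geometries from B3LYP-D3(BJ)/def2-SVP in the gas phase, with each barrier counted from the complex of the two partners, wherever nothing else is named.

How high, then, is the saddle point? The calculation finds a 19.3 kcal/mol barrier in electronic energy above the complex of the two partners at ωB97M-V/def2-TZVP//B3LYP-D3(BJ)/def2-SVP in the gas phase. The blind forecast of 21.0 kcal/mol for the barrier in electronic energy above the complex of the two partners at ωB97M-V/def2-TZVP//B3LYP-D3(BJ)/def2-SVP in the gas phase was 1.7 kcal/mol too high, which counts as a hit.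

But is an electronic barrier the only one that can be quoted? Zero-point energy comes first, with a 19.9 kcal/mol barrier in electronic energy with zero-point energy above the complex of the two partners at ωB97M-V/def2-TZVP//B3LYP-D3(BJ)/def2-SVP in the gas phase. Enthalpy brings an 18.6 kcal/mol barrier in enthalpy above the complex of the two partners at ωB97M-V/def2-TZVP//B3LYP-D3(BJ)/def2-SVP in the gas phase. Free energy brings a 22.8 kcal/mol barrier in free energy (harmonic, 1 atm) above the complex of the two partners at ωB97M-V/def2-TZVP//B3LYP-D3(BJ)/def2-SVP in the gas phase. A separate treatment of the low modes brings a 21.6 kcal/mol barrier in free energy (low modes after Grimme, 1 atm) above the complex of the two partners at ωB97M-V/def2-TZVP//B3LYP-D3(BJ)/def2-SVP in the gas phase.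

Which reference state do those free energies assume? The standard state of a dissolved species is the fixed reference concentration at which its free energy is quoted, instead of a fixed reference pressure. On that footing the harmonic treatment comes to a 22.8 kcal/mol barrier in free energy (harmonic, 1 M) above the complex of the two partners at ωB97M-V/def2-TZVP//B3LYP-D3(BJ)/def2-SVP in the gas phase. The low-mode treatment comes to a 21.6 kcal/mol barrier in free energy (low modes after Grimme, 1 M) above the complex of the two partners at ωB97M-V/def2-TZVP//B3LYP-D3(BJ)/def2-SVP in the gas phase.

Does the choice of method move the barrier? Keeping the structures of the saddle point and of the minima on both sides as B3LYP-D3(BJ)/def2-SVP gave them, the barrier in electronic energy above the complex of the two partners in the gas phase is 17.1 kcal/mol at B3LYP-D3(BJ)/def2-SVP, 16.0 kcal/mol at B3LYP-D3(BJ)/6-31G(d), 18.3 kcal/mol at B3LYP-D3(BJ)/def2-TZVP, 19.7 kcal/mol at M06-2X/6-311+G(d,p) and 19.3 kcal/mol at ωB97M-V/def2-TZVP. Each departure from the geometry's own level can be read separately. From B3LYP-D3(BJ)/def2-SVP to B3LYP-D3(BJ)/6-31G(d)//B3LYP-D3(BJ)/def2-SVP the barrier, counted from the complex of the two partners, falls by 1.1 kcal/mol; both barriers are in electronic energy in the gas phase. Next, from B3LYP-D3(BJ)/def2-SVP to B3LYP-D3(BJ)/def2-TZVP//B3LYP-D3(BJ)/def2-SVP the barrier, counted from the complex of the two partners, rises by 1.2 kcal/mol; both barriers are in electronic energy in the gas phase. Then, from B3LYP-D3(BJ)/def2-SVP to M06-2X/6-311+G(d,p)//B3LYP-D3(BJ)/def2-SVP the barrier, counted from the complex of the two partners, rises by 2.6 kcal/mol; both barriers are in electronic energy in the gas phase.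

What of a surrounding medium? The barrier, counted from the complex of the two partners, moves by 0.6 kcal/mol on the way from the gas phase into a conductor-like polarizable continuum model of acetonitrile, at B3LYP-D3(BJ)/def2-SVP, in electronic energy: the two values count as about the same. Likewise, the barrier, counted from the complex of the two partners, moves by 0.5 kcal/mol on the way from the gas phase into the SMD (solvation model based on density) continuum model of acetonitrile, at B3LYP-D3(BJ)/def2-SVP, in electronic energy: the two values count as about the same. For the other medium, the barrier, counted from the complex of the two partners, moves by 0.4 kcal/mol on the way from the gas phase into a conductor-like polarizable continuum model of toluene, at B3LYP-D3(BJ)/def2-SVP, in electronic energy: the two values count as about the same. Finally, the barrier, counted from the complex of the two partners, moves by 0.2 kcal/mol on the way from the gas phase into the SMD (solvation model based on density) continuum model of toluene, at B3LYP-D3(BJ)/def2-SVP, in electronic energy: the two values count as about the same.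

Where does the step lead? The path ends with a -54.0 kcal/mol reaction energy in electronic energy between the minima at the two ends of the path at ωB97M-V/def2-TZVP//B3LYP-D3(BJ)/def2-SVP in the gas phase. It also carries a -50.2 kcal/mol reaction energy in electronic energy between the minima at the two ends of the path at B3LYP-D3(BJ)/def2-SVP in the gas phase. The blind forecast of -47.0 kcal/mol for the reaction energy in electronic energy between the minima at the two ends of the path at ωB97M-V/def2-TZVP//B3LYP-D3(BJ)/def2-SVP in the gas phase was 7.0 kcal/mol too high.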